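The forecaster judged the dichloroboryl group a strong Lewis acid. What has to be known before that thought can be tested is the step itself: `Cl[B:5](Cl)[CH2:3]/[CH:2]=[CH:8]/c1ccoc1>>Cl[B:5](Cl)[C@H:8](c1ccoc1)[CH:2]=[CH2:3]`. As drawn, from left to right, this step is a 1,3-borotropic shift of an allylboron compound. In the reactant B5 carries two chlorine atoms and is bonded to C3. C2 and C8 share the double bond, and C8 bears the furan ring. On the product side B5 is bonded to C8, and C2 and C3 share the double bond. B5-C8 forms and B5-C3 breaks, while C3-C2 rises to a double bond and C2-C8 drops to a single bond.

What can be reasoned from these structures alone? The forecaster reasoned that the Lewis acidity of boron should ease the migration. It thought the furan ring would conjugate with the double bond in the reactant, and that the product would lose this conjugation by placing the ring on a saturated stereocentre. The forecaster concluded that the step should be endothermic. It argued that the electron-rich ring should add slightly to the barrier. The forecaster guessed a single figure for the barrier from these considerations. It expected both boron-carbon distances to be stretched beyond a normal covalent bond. The breaking B5-C3 bond should be the longer of the two, with the forming B5-C8 bond slightly shorter. The forecaster inferred from the endothermicity that the transition state would be late.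

The height of the climb has to be settled next. The level is ωB97M-V/def2-TZVP//B3LYP-D3(BJ)/def2-SVP in the gas phase, the energies are given in electronic energy and a barrier is counted from the minimum at the reactant end of the path, unless something else is named. The calculation gives a barrier of 23.0 kcal/mol above the minimum at the reactant end of the path, in electronic energy at ωB97M-V/def2-TZVP//B3LYP-D3(BJ)/def2-SVP in the gas phase. The blind forecast of 22.0 kcal/mol for the barrier in electronic energy above the minimum at the reactant end of the path at ωB97M-V/def2-TZVP//B3LYP-D3(BJ)/def2-SVP in the gas phase proved 1.0 kcal/mol too low, which counts as a hit. What separates the two ends of the path? The step carries a reaction energy that comes to 5.6 kcal/mol between the minima at the two ends of the path, in electronic energy at ωB97M-V/def2-TZVP//B3LYP-D3(BJ)/def2-SVP in the gas phase.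

Any stretch needs a starting point, so what does the breaking bond start from? The reactant has a B5-C3 distance of 1.57 Å at the reactant end of the path. The optimised saddle point has a B5-C3 distance of 1.90 Å at the transition state. The forecast of 2.20 Å for B5-C3 proved 0.30 Å too long. The forming bond needs its own reference, and the product supplies it with a B5-C8 distance of 1.58 Å at the product end of the path. At the saddle point the structure shows a B5-C8 distance of 1.75 Å at the transition state. The forecast of 2.10 Å for B5-C8 proved 0.35 Å too long. Set side by side, B5-C8 at the transition state, 1.75 Å, is shorter than B5-C3, 1.90 Å.

What yardstick places these distances on the path? Here by bond order is meant the Wiberg bond order in the IAO basis, by charge the IAO charge, at B3LYP-D3(BJ)/def2-SVP. The two bonds to boron show B5-C8 with a bond order of 0.64 at the transition state and B5-C3 with a bond order of 0.51. Along the carbon chain stand C3-C2 with a bond order of 1.35 and C2-C8 with a bond order of 1.16.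

Where does the charge go? Boron starts as B5 with a charge of 0.19 e at the reactant end of the path and appears as B5 with a charge of 0.14 e at the transition state. The carbon that loses boron starts as C3 with a charge of -0.40 e at the reactant end of the path and appears as C3 with a charge of -0.30 e at the transition state. The carbon that receives it starts as C8 with a charge of -0.14 e at the reactant end of the path and appears as C8 with a charge of -0.19 e at the transition state.

Does the path pause anywhere on the way? Along the path the bonds change in one stage. Which of the two boron-carbon bonds has gone further at the saddle point? B5-C8 is further along than B5-C3 at the transition state. B5-C8 has made 67% of its change in bond order at the transition state, and B5-C3 has made 49% of its change in bond order. The two forming and breaking bonds have made 58% of their change in bond order on average, with a synchronicity of 0.85 at the transition state. Where, then, does the saddle point stand on the path? The blind forecast that the transition state would be late does not hold: the saddle point is central.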